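The forecaster had the drawing and the list of bonds that change, `C[N:2](C)[N:9](N)[CH2:8][C:5]#N>>N[N:9]=[CH2:8].C[N:2](C)[C:5]#N`, and it had the level and the medium. It had no energy, no length and no bond order from the calculation. Read the drawing atom by atom. N9 carries three groups: the amino group, the dimethylamino nitrogen N2 and the methylene carbon C8. C8 in turn carries the cyano carbon C5. On the product side stand two small molecules, `[CH2:8]=[N:9]N` and `C[N:2](C)[C:5]#N`. N2 has moved from N9 over to C5, and the cyano group has left C8. In bond terms, N2-C5 forms, N9-N2 breaks, C8-C5 breaks, and C8-N9 rises to a double bond. The four atoms N2, N9, C8 and C5 make up the ring of the transition state.

From these structures the forecaster reasoned that N2 would shift across a cyclic array of four atoms. It judged that such a shift would be disfavoured. It thought the dimethylamino nitrogen and the cyano carbon would help somewhat. It argued that the step would still demand heavy bond reorganization, with two bonds broken against one new bond and one new pi bond. The forecaster inferred its barrier from this balance. For the geometry it assumed that bond making and bond breaking would run in step across the ring. It expected the forming N2-C5 and the stretching N9-N2 to land in the same region of length. It reasoned that two partial bonds of comparable order would make the transition state central.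

Now the optimised structures, beginning with the link that N2 has to leave. In the calculation this link shows N9-N2 at 1.41 Å at the reactant end of the path and N9-N2 at 2.04 Å at the transition state. The forecast of 1.95 Å for N9-N2 is 0.09 Å shorter than the calculated value and counts as a hit. For the new bond, the computed structures have N2-C5 at 1.33 Å at the product end of the path and N2-C5 at 1.59 Å at the transition state. The forecast of 1.95 Å for N2-C5 is 0.36 Å longer than the calculated value. The remaining bond on the list of breaking bonds comes in with C8-C5 at 1.48 Å at the reactant end of the path and C8-C5 at 1.57 Å at the transition state.

How much bonding is left at the saddle point, and how much is new? For that question, the charges are IAO charges and the bond orders are of Wiberg's kind, in the IAO basis, at B3LYP-D3(BJ)/def2-SVP. The saddle point carries a bond order of 0.70 for N2-C5 at the transition state, a bond order of 0.46 for N9-N2 and a bond order of 0.86 for C8-C5. The bond orders of N2-C5 and N9-N2 lie further apart than the forecaster expected. The link between the methylene carbon and N9 shows a bond order of 1.02 for C8-N9. Set side by side, the bond order of C8-C5 at the transition state, 0.86, is larger than that of N9-N2, 0.46. Counted against the product end, N2-C5 has covered 57% of the way to its product bond order at the transition state, while N9-N2 has covered 53% of the way to its product bond order. The bond to the cyano carbon tells its own story: C8-C5 has covered 16% of the way to its product bond order. The forecaster's guess that bond making and bond breaking would run in step does not hold for this bond. Over the whole ring, on average the three forming and breaking bonds stand at 42% of their change in bond order. The blind forecast that the transition state would be central holds: the transition state is central. As for the sequence, along the path N2-C5 changes before C8-C5, and along the path C8-C5 lags behind N9-N2. In the calculation, the path runs in one stage.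

What remains is the cost of the step. Energies are given in electronic energy at M06-2X/def2-TZVP//B3LYP-D3(BJ)/def2-SVP in the gas phase, unless something else is named, and a barrier is counted from the minimum at the reactant end of the path. Between its two ends the step comes with a reaction energy of -8.2 kcal/mol in electronic energy between the minima at the two ends of the path at M06-2X/def2-TZVP//B3LYP-D3(BJ)/def2-SVP in the gas phase. For the climb itself, keeping the structures of the saddle point and of the minima on both sides as B3LYP-D3(BJ)/def2-SVP gave them, the barrier in electronic energy above the minimum at the reactant end of the path in the gas phase is 50.8 kcal/mol at B3LYP-D3(BJ)/def2-SVP, 59.4 kcal/mol at ωB97M-V/def2-TZVP and 61.1 kcal/mol at M06-2X/def2-TZVP. The blind forecast of 45.0 kcal/mol for the barrier in electronic energy above the minimum at the reactant end of the path at M06-2X/def2-TZVP//B3LYP-D3(BJ)/def2-SVP in the gas phase lies 16.1 kcal/mol under the calculated value.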